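On seeing `[H]/N=C\[CH:6]([CH:8]=[CH2:1])/[CH:2]=N\[H]` beside `[H]/N=C\[CH:6]=[CH:8]\[CH2:1]/[CH:2]=N\[H]`, the forecaster thought of a carbon group walking along a chain of three carbons. The drawn structures give the frame. C2 is the carbon of an imine group and is attached to the saturated carbon C6. C6 also carries a vinyl group made of C8 and the terminal methylene C1, and a second imine group that takes no part. In the product C2-C6 is broken and C1-C2 is the new bond. C8-C6 rises to a double bond and C1-C8 drops to a single bond. No hydrogen moves. The reacting atoms C1, C2, C6 and C8 form a ring of four atoms at the transition state.

The forecaster reasoned that the migrating carbon would have to bind partly to both termini at once, with poor overlap at each. The barrier was therefore expected to stand above those of pericyclic rearrangements through rings of six atoms. The forecaster argued that the nitrogen next to the migrating carbon should take up some of the developing radical or anionic character, which would ease the cost somewhat. It reasoned further that conjugation of the new double bond with the second imine group should give some pull toward the product. The three-carbon fragment was expected to look almost symmetric at the saddle point, with the migrating carbon about equally distant from both ends and both partial bonds long. The forecaster judged that the two ends are alike and that the net energy change should be small, so the transition state should lie in the middle of the path.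

The geometry comes first. In the optimised reactant the bond to be given up appears as C2-C6 at 1.53 Å at the reactant end of the path. The saddle point has C1-C2 at 2.18 Å at the transition state. For this forming bond, the forecast of 2.20 Å for C1-C2 came out 0.02 Å too long, which counts as a hit. The other contact of the migrating carbon is C2-C6 at 2.18 Å. The forecast of 2.20 Å for C2-C6 came out 0.02 Å too long, which counts as a hit.

The next question is how far each bond has come, and here by bond order is meant the Wiberg bond order in the IAO basis, by charge the IAO charge, at B3LYP-D3(BJ)/def2-SVP. The calculation finds C1-C2 with a bond order of 0.26 at the transition state and C2-C6 with a bond order of 0.24. In terms of progress, C1-C2 has made 25% of its change in bond order, while C2-C6 has made 77% of its change in bond order. Over the pair, on average the two forming and breaking bonds stand at 51% of their change in bond order. As to the place of the saddle point on the path, the blind forecast that the transition state would be central holds: this is a central transition state.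

What remains is the height of the climb. By convention, barriers are counted from the minimum at the reactant end of the path; unless something else is named they are given in electronic energy, in the gas phase, at ωB97M-V/def2-TZVP//B3LYP-D3(BJ)/def2-SVP. The migration of C2 costs a barrier of 69.2 kcal/mol in electronic energy above the minimum at the reactant end of the path at ωB97M-V/def2-TZVP//B3LYP-D3(BJ)/def2-SVP in the gas phase. Against this value, the blind forecast of 45.0 kcal/mol for the barrier in electronic energy above the minimum at the reactant end of the path at ωB97M-V/def2-TZVP//B3LYP-D3(BJ)/def2-SVP in the gas phase came out 24.2 kcal/mol too low.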